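Student: When somebody quotes the barrier of this cycloaddition, which number do they mean?

Tutor: Let us begin with the molecules as drawn. The dipole `[CH:3]#[N+:2][O-:5]` is a chain of three heavy atoms, with a hydrogen on C3, a formal positive charge on N2 and a formal negative charge on O5. The alkyne `COC(=O)[C:7]#[C:8]C(F)(F)F` carries a methyl ester group on C7 and a trifluoromethyl group on C8. To reach `COC(=O)[c:7]1[cH:3][n:2][o:5][c:8]1C(F)(F)F`, C3-C7 forms and O5-C8 forms, and the reacting atoms form a ring of five atoms at the transition state.

A forecaster who saw only the structures tried both energies. The forecaster reasoned that two withdrawing groups on the alkyne would strengthen its orbital interaction with the dipole. It reasoned that a small, unhindered dipole should help as well. Against this, the forecaster thought that bending the internal alkyne at both ends would cost something. For the reaction energy, the forecaster argued that two pi bonds would be traded for two sigma bonds in an aromatic ring, so that a great release of energy should follow.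

Now an energy is needed, and with it a convention: what follows is electronic energy at ωB97M-V/def2-TZVP on geometries from B3LYP-D3(BJ)/def2-SVP in the gas phase wherever nothing else is named, with each barrier counted from the separated molecules. For the saddle point the calculation finds a barrier in electronic energy above the separated molecules at ωB97M-V/def2-TZVP//B3LYP-D3(BJ)/def2-SVP in the gas phase that comes to 10.5 kcal/mol. On the height of the climb, the blind forecast of 11.0 kcal/mol for the barrier in electronic energy above the separated molecules at ωB97M-V/def2-TZVP//B3LYP-D3(BJ)/def2-SVP in the gas phase was 0.5 kcal/mol too high, which counts as a hit. The product side has a reaction energy in electronic energy between the separate, relaxed molecules of the two sides at ωB97M-V/def2-TZVP//B3LYP-D3(BJ)/def2-SVP in the gas phase that comes to -90.1 kcal/mol. The blind forecast of -70.0 kcal/mol for the reaction energy in electronic energy between the separate, relaxed molecules of the two sides at ωB97M-V/def2-TZVP//B3LYP-D3(BJ)/def2-SVP in the gas phase was 20.1 kcal/mol too high.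

That was one starting point of the count. The two partners also form a complex on the way to the saddle point, and from that zero the same saddle point has a barrier in electronic energy above the complex of the two partners at ωB97M-V/def2-TZVP//B3LYP-D3(BJ)/def2-SVP in the gas phase that comes to 15.0 kcal/mol.

Next comes the level of theory. Keeping the structures of the saddle point and of the minima on both sides as B3LYP-D3(BJ)/def2-SVP gave them, the barrier in electronic energy above the separated molecules in the gas phase is 7.1 kcal/mol at B3LYP-D3(BJ)/def2-SVP, 10.0 kcal/mol at B3LYP-D3(BJ)/def2-TZVP, 8.5 kcal/mol at M06-2X/6-31G(d), 13.6 kcal/mol at ωB97X-D/def2-TZVP and 10.5 kcal/mol at ωB97M-V/def2-TZVP. Against the level of the geometries, in electronic energy in the gas phase, the change from B3LYP-D3(BJ)/def2-SVP to B3LYP-D3(BJ)/def2-TZVP//B3LYP-D3(BJ)/def2-SVP raises the barrier, counted from the separated molecules, by 2.9 kcal/mol. With another functional, in electronic energy in the gas phase, the change from B3LYP-D3(BJ)/def2-SVP to M06-2X/6-31G(d)//B3LYP-D3(BJ)/def2-SVP raises the barrier, counted from the separated molecules, by 1.4 kcal/mol. For the third of these, in electronic energy in the gas phase, the change from B3LYP-D3(BJ)/def2-SVP to ωB97X-D/def2-TZVP//B3LYP-D3(BJ)/def2-SVP raises the barrier, counted from the separated molecules, by 6.5 kcal/mol.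

The surroundings come at the end, with two solvents, each described by two continuum models. For the first solvent, going from the gas phase to a conductor-like polarizable continuum model of toluene at B3LYP-D3(BJ)/def2-SVP, in electronic energy, raises the barrier, counted from the separated molecules, by 1.3 kcal/mol. In its second description, going from the gas phase to the SMD (solvation model based on density) continuum model of toluene at B3LYP-D3(BJ)/def2-SVP, in electronic energy, raises the barrier, counted from the separated molecules, by 1.6 kcal/mol. Turning to the second solvent, going from the gas phase to a conductor-like polarizable continuum model of acetonitrile at B3LYP-D3(BJ)/def2-SVP, in electronic energy, raises the barrier, counted from the separated molecules, by 2.4 kcal/mol. Finally, going from the gas phase to the SMD (solvation model based on density) continuum model of acetonitrile at B3LYP-D3(BJ)/def2-SVP, in electronic energy, raises the barrier, counted from the separated molecules, by 2.0 kcal/mol.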